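`[CH2:2]1[CH2:7][N:6]([CH2:1][CH2:9][CH:4]1[c:5]1ccc(Cl)cc1)[C:3]([C@H:8](NC(=O)c1ccc(C)cc1)C(C)C)=O`

A carbonyl carbon, C3, sits on the ring nitrogen N6, and a chlorophenyl group, entered at C5, sits on C4. Beyond C3 lies C8, which carries an isopropyl group and an amide nitrogen acylated by a methylbenzoyl group. The whole molecule is `[CH2:2]1[CH2:7][N:6]([CH2:1][CH2:9][CH:4]1[c:5]1ccc(Cl)cc1)[C:3]([C@H:8](NC(=O)c1ccc(C)cc1)C(C)C)=O`. The moving part is the ring C7-C2-C4-C9-C1-N6, closed by the bond N6-C7. The motion is a piperidine ring leaving its chair. C5 on C4 is equatorial in the starting chair. The source of structures and energies is OrbMol v2, a neural network potential.

The forecaster began from the saturated ring and took the familiar path from chair to twist-boat as the baseline, with a crest where several ring bonds were almost eclipsed and a shallow basin beyond it that kept much of the torsional cost. The forecaster then reasoned that N6, an amide nitrogen conjugated with the C3 carbonyl, already had flattened torsions, leaving less strain to build up on that side. On that reasoning, the crest became easier to reach with the flattening placed near N6, and both the barrier and the end energy fell below those of a plain carbocycle. The forecaster next weighed C1 and C7 against the carbonyl oxygen and the bulky side chain at C8, and judged that this strain was present in both forms and changed little on twisting. The forecaster also saw that the aryl group could take a pseudo-equatorial, isoclinal position in the twist-boat at little penalty, with only minor dispersion contact across the ring. The forecaster finally committed to a barrier a little below that of the parent carbocycle and a twist-boat clearly above the chair.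

On the calculated path, the ring sets out as a chair and ends as a twist-boat. The potential imitates ωB97M-V with def2-TZVPD. The ring's puckering amplitude goes from 0.56 Å in the chair to 0.61 Å at the transition state and to 0.77 Å in the twist-boat. In the chair the total of the bond angles around N6 is about 360°, at the transition state 360°, in the twist-boat about 360°. The departure from flat about C3-N6 measures about 15° in the transition state. Numbers mean gas-phase electronic energy, counted from the first minimum. The ring crosses a 7.9 kcal/mol barrier. The path began from a single starting conformer. The step ends 4.8 kcal/mol above its start. The same crest leaves 3.1 kcal/mol for the reverse step. The step stops before the opposite chair, which was not calculated. On the barrier the forecaster offered 9.8 kcal/mol, which is 1.9 kcal/mol too high. The guess of 4.6 kcal/mol for end minus start turned out 0.2 kcal/mol too low.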